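`C[C:7](=O)[C:6](C)(C)N[C:1](N)=[O:8]`

Let us start at the ring in which the bonds change: at the saddle point the reacting atoms C1, O8, C7 and C6 form a ring of four atoms. We write the whole step on the board as `C[C:7](=O)[C:6](C)(C)N[C:1](N)=[O:8]>>C[C:7](=O)[O:8][C:1]1(N)N[C:6]1(C)C`, and we read it from the drawn structures.

In the reactant `C[C:7](=O)[C:6](C)(C)N[C:1](N)=[O:8]`, C6 carries two methyl groups, the acetyl carbon C7 and the nitrogen that leads on to C1. C1 is the carbonyl carbon of the urea end, and O8 is its oxygen. In the product `C[C:7](=O)[O:8][C:1]1(N)N[C:6]1(C)C`, the acetyl group sits on O8, and C1, C6 and the nitrogen between them make a three-membered ring. So C6-C7 breaks. C7-O8 forms. C6-C1 forms. C1-O8 drops to a single bond. The acetyl group leaves one carbon and arrives on the oxygen, while the carbon it left is joined to C1, all in the same step.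

What do we want to know now? How high does this saddle point lie above the reactant? Where does the product lie? And how does each answer depend on the level we name beside it?

We need a convention for the energies: barriers are counted from the minimum at the reactant end of the path; unless something else is named they are given in electronic energy, in the gas phase, at B3LYP-D3(BJ)/def2-SVP. The geometries of the saddle point and of the minima on both sides come from that level, and the other levels are single points on them.

At the geometry's own level the calculation finds a barrier of 81.0 kcal/mol in electronic energy above the minimum at the reactant end of the path at B3LYP-D3(BJ)/def2-SVP in the gas phase. For the product end we have a 33.9 kcal/mol reaction energy in electronic energy between the minima at the two ends of the path at B3LYP-D3(BJ)/def2-SVP in the gas phase.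

Next we take the same name without its dispersion term, and we get a barrier of 80.8 kcal/mol in electronic energy above the minimum at the reactant end of the path at B3LYP/def2-SVP//B3LYP-D3(BJ)/def2-SVP in the gas phase. As for the shift, set against B3LYP-D3(BJ)/def2-SVP, B3LYP/def2-SVP//B3LYP-D3(BJ)/def2-SVP moves the barrier, counted from the minimum at the reactant end of the path, by 0.2 kcal/mol, which counts as about the same, both in electronic energy in the gas phase. The product end comes with a 32.3 kcal/mol reaction energy in electronic energy between the minima at the two ends of the path at B3LYP/def2-SVP//B3LYP-D3(BJ)/def2-SVP in the gas phase.

Then the third level on our board, for which the single points yield a barrier of 85.2 kcal/mol in electronic energy above the minimum at the reactant end of the path at M06-2X/def2-TZVP//B3LYP-D3(BJ)/def2-SVP in the gas phase. The two ends of the path are separated by a 29.5 kcal/mol reaction energy in electronic energy between the minima at the two ends of the path at M06-2X/def2-TZVP//B3LYP-D3(BJ)/def2-SVP in the gas phase. For the barrier's shift, set against B3LYP-D3(BJ)/def2-SVP, M06-2X/def2-TZVP//B3LYP-D3(BJ)/def2-SVP raises the barrier, counted from the minimum at the reactant end of the path, by 4.3 kcal/mol, both in electronic energy in the gas phase.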